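`C[BH-:5](C)[N+:3](c1cccc(Cl)c1)=[CH2:9]>>C[B:5](C)[N:3](c1cccc(Cl)c1)[CH3:9]`

`C[BH-:5](C)[N+:3](C1CC1)=[CH2:9]>>C[B:5](C)[N:3](C1CC1)[CH3:9]`

Read from left to right, both reactions drawn here are of one class: each is a hydride shift from boron to carbon in the Lewis adduct of a borane and an imine.

In both reactions the atoms at the reacting centre are joined in the same way: the boron B5 bears two methyl groups and the hydrogen H5 and is bonded to the nitrogen N3, and N3 carries the methylene carbon C9 through a double bond. Each reactant is drawn with a formal negative charge on B5 and a formal positive charge on N3. In the 3-chlorophenyl member and the cyclopropyl member alike, the H5-C9 bond forms and the B5-H5 bond breaks, and C9-N3 drops to a single bond. N3 stays bonded to B5. The one group that is changed stands directly on N3, the atom that joins B5 to C9, and so sits next to both of the atoms between which H5 passes. In the 3-chlorophenyl member it is a six-membered carbon ring, attached through one ring carbon, with chlorine at the meta position. In the cyclopropyl member it is a three-membered carbon ring, also attached through one ring carbon. Each product is drawn without formal charges: C9 is a methyl carbon, and B5 holds its two methyl groups and N3, which also carries C9 and the group of its member.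

At 1.0 kcal/mol or less a gap counts as too close to call; for either member a barrier is the height above the reactant at its lowest located minimum; the geometries come from B3LYP-D3(BJ)/def2-SVP for both kinds of energy, the harmonic frequencies from the same level; every barrier below is computed at B3LYP-D3(BJ)/def2-SVP in the gas phase; for the free energies every molecule counts as an ideal gas at 1 atm and 298.15 K.

The barriers in electronic energy are 24.6 kcal/mol for the 3-chlorophenyl member and 27.7 kcal/mol for the cyclopropyl member; the 3-chlorophenyl member's is the lower by 3.1 kcal/mol.

In free energy the barrier is 22.5 kcal/mol for the 3-chlorophenyl member and 26.9 kcal/mol for the cyclopropyl member: the two lie 4.4 kcal/mol apart, and the 3-chlorophenyl member has the lower barrier.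

The barriers move by -2.1 kcal/mol for the 3-chlorophenyl member and by -0.8 kcal/mol for the cyclopropyl member between electronic energy and free energy; the gap, the cyclopropyl member's barrier less the 3-chlorophenyl member's, goes from +3.1 kcal/mol to +4.4 kcal/mol: a move of 1.3 kcal/mol.

For the 130 pairs counted in this class, which 95 reactions make up, barriers move by 0.8 kcal/mol in the median, gaps by 0.6 kcal/mol, each taken without its sign; in eight of ten pairs the gap moves by 1.3 kcal/mol at most; where the gap is called in electronic energy, in 83 pairs, the order holds in free energy in 74, turns in none and is too close to call in 9; this pair is among those counted.

Turning to a further pair of the class, what the gap is in electronic energy serves as the estimate in free energy, and eight of ten stay within 1.3 kcal/mol of that; a barrier by itself moves by 0.8 kcal/mol in the median, more than a gap (0.6 kcal/mol) but less than twice as far; these numbers leave aside how near the harmonic treatment comes to the truth.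

For this pair the gap's move is 1.3 kcal/mol: within the 1.3 kcal/mol that covers eight cases of ten; the order of the two holds, with the 3-chlorophenyl member the lower in electronic energy as in free energy.

How often such an estimate holds was counted on some computed cases of the class; for further cases it may hold less often.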